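`CC[N+:3](=[CH2:1])[O-:6].N#CC[CH:8]=[CH2:7]>>CC[N:3]1[CH2:1][CH2:7][C@H:8](CC#N)[O:6]1`

`COC(=O)C[N+:3](=[CH2:1])[O-:6].N#CC[CH:8]=[CH2:7]>>COC(=O)C[N:3]1[CH2:1][CH2:7][C@H:8](CC#N)[O:6]1`

The pair shown is made of two reactions of a single class: from left to right as drawn, a 1,3-dipolar cycloaddition of a nitrone to an alkene each time.

The ethyl member and the (methoxycarbonyl)methyl member share one alkene partner, in which C7 is a methylene end and C8 carries the cyanomethyl group. The other molecule on each left-hand side is a nitrone: C1 is a methylene end doubly bonded to N3, N3 bears a formal positive charge, and O6, singly bonded to N3, bears a formal negative charge. Each right-hand side is one neutral molecule with a saturated ring of five atoms: N3, C1, C7, C8 and O6. For both members, two bonds form, C1-C7 and O6-C8. C1-N3 drops to a single bond, and C7-C8 drops to a single bond. The formal charges on N3 and O6 are gone on the right-hand side. The one group that is changed stands on N3: an ethyl group in the ethyl member, and in the (methoxycarbonyl)methyl member a methylene carbon bearing the ester group. On the left-hand side and on the right-hand side alike, this group sits directly on N3, an atom whose bond to C1 changes. The ester group lies one methylene carbon away from N3.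

For both members the reaction energy is taken between the separate, relaxed molecules of the two sides, right-hand side less left-hand side; structures are not part of the comparison: reactants and products are those of B3LYP-D3(BJ)/def2-SVP, and so are the harmonic frequencies; lower means further towards the negative; at 1.0 kcal/mol or less apart, two reaction energies are too close to call; neither the level nor the medium changes: each number is a reaction energy at B3LYP-D3(BJ)/def2-SVP in the gas phase; in the zero-point-corrected energy each molecule's electronic energy is raised by the zero-point energy of its harmonic vibrations.

In electronic energy, -33.5 kcal/mol is computed as the reaction energy of the ethyl member, -37.2 kcal/mol as that of the (methoxycarbonyl)methyl member: the (methoxycarbonyl)methyl member is lower in reaction energy by 3.7 kcal/mol.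

In the zero-point-corrected energy the reaction energy of the ethyl member is -29.1 kcal/mol and that of the (methoxycarbonyl)methyl member -32.9 kcal/mol; the difference comes to 3.8 kcal/mol, and the lower value belongs to the (methoxycarbonyl)methyl member.

The difference, the (methoxycarbonyl)methyl member's reaction energy less the ethyl member's, is itself a reaction energy: that of a formal exchange, the (methoxycarbonyl)methyl member's reaction run forwards and the ethyl member's run backwards.

On going from electronic energy to the zero-point-corrected energy the reaction energy of the ethyl member shifts by +4.4 kcal/mol, the one of the (methoxycarbonyl)methyl member by +4.3 kcal/mol: the difference goes from -3.7 kcal/mol to -3.8 kcal/mol, a change of 0.1 kcal/mol.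

For this class the count runs over 286 pairs, which draw on 353 reactions: the median sizes are 4.3 kcal/mol for the shift of a reaction energy and 0.2 kcal/mol for the change of a difference; in eight pairs out of ten the change stays at 0.5 kcal/mol or less; a lower member can be named in electronic energy in 195 pairs: in the zero-point-corrected energy the same member is lower in 190, the other in none, and the call is too close in 5; that count includes this pair.

In the case of one more pair from this class, no correction is applied: the difference in electronic energy is taken over in the zero-point-corrected energy, and eight times out of ten that misses by 0.5 kcal/mol or less; the lower member stays the lower in 190 of 195 pairs that can be ranked; one reaction energy alone shifts by 4.3 kcal/mol in the median, at least double the 0.2 kcal/mol of a difference; agreement between the two settings is counted; the accuracy of the harmonic treatment is a separate matter.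

This pair's own difference changes by 0.1 kcal/mol between the two settings, within the rule's 0.5 kcal/mol; in electronic energy as in the zero-point-corrected energy, the lower reaction energy belongs to the (methoxycarbonyl)methyl member.

How often such an estimate holds was counted on some computed cases of the class; for further cases it may hold less often.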